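`CS(=O)(=O)n1[cH:6][cH:8][cH:7][cH:1]1.COC(=O)C[CH:5]=[O:9]`

The ring in which the bonds change has six atoms. Four of them are the carbons of `CS(=O)(=O)n1[cH:6][cH:8][cH:7][cH:1]1`, in the sequence C6, C8, C7, C1, and the other two are the carbonyl carbon C5 and the carbonyl oxygen O9 of `COC(=O)C[CH:5]=[O:9]`. C6 and C1 are the two carbons bonded to the ring nitrogen, which carries the methanesulfonyl group. C5 is bonded to the methylene carbon of the ester arm. The reaction as drawn is `CS(=O)(=O)n1[cH:6][cH:8][cH:7][cH:1]1.COC(=O)C[CH:5]=[O:9]>>COC(=O)C[C@H:5]1[C@@H:6]2N(S(C)(=O)=O)[C@@H:1]([CH:7]=[CH:8]2)[O:9]1`.

Two bonds form, C6-C5 and C1-O9. C5-O9 drops to a single bond. C6-C8 drops to a single bond, C7-C1 drops to a single bond, and C8-C7 rises to a double bond. The methanesulfonyl group and the ester arm stay attached as they are, and C6, C1 and C5 each keep their hydrogen. In the product, C6 and C1 are linked by three bridges: the nitrogen alone, the pair C8 and C7, and the pair C5 and O9.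

Both paths make exactly these bonds, and they go by different names. The endo path ends in `COC(=O)C[C@@H:5]1[O:9][C@@H:1]2[CH:7]=[CH:8][C@H:6]1N2S(C)(=O)=O`, the exo path in `COC(=O)C[C@@H:5]1[O:9][C@H:1]2[CH:7]=[CH:8][C@@H:6]1N2S(C)(=O)=O`, two stereoisomers with the same connectivity. Two questions stand open. Which path has the smaller barrier, and by how much? And on each path, do C6-C5 and C1-O9 advance evenly, or does one of them run in front?

How far each new bond has come at the transition state is a matter of bond order. By bond order is meant the Wiberg bond order in the IAO basis, at B3LYP-D3(BJ)/def2-SVP. Take the endo path, where C5 meets C6 and O9 meets C1 in the same step. At the endo transition state, C1-O9 is less advanced than C6-C5. The exo path brings the same six atoms into its ring of reacting atoms. In the calculation, at the exo transition state, C6-C5 is further along than C1-O9.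

Now the energies of the two saddle points. The level is ωB97M-V/def2-TZVP//B3LYP-D3(BJ)/def2-SVP in the gas phase, the energies are given in electronic energy and a barrier is counted from the separated molecules, unless something else is named. Setting the two paths side by side, from the exo path to the endo path the barrier in electronic energy above the separated molecules at ωB97M-V/def2-TZVP//B3LYP-D3(BJ)/def2-SVP in the gas phase goes down by 4.1 kcal/mol, from 28.3 kcal/mol to 24.2 kcal/mol. For the fork as a whole, the endo path is favoured over the exo path, of the paths computed.

What sets the two transition states apart? The forming bonds are the obvious place to look, in their lengths and in the progress made along them. The two paths are about the same in the C6-C5 distance, the C1-O9 distance, the mean share of their change in bond order that the two forming bonds have made and the synchronicity, all at the transition state. Where do the saddle points stand along their paths? In the computed profiles, the transition state is late in both paths. The two bicyclic products remain to be compared, each taken against the separated starting molecules. For these two, the reaction energy in electronic energy between the separate, relaxed molecules of the two sides at ωB97M-V/def2-TZVP//B3LYP-D3(BJ)/def2-SVP in the gas phase on the exo path, 5.4 kcal/mol, and that on the endo path, 6.0 kcal/mol, are about the same. The two saddle points also carry a pair of barriers from the method that located them: the barrier in electronic energy above the separated molecules at B3LYP-D3(BJ)/def2-SVP in the gas phase on the endo path, 21.5 kcal/mol, is lower than that on the exo path, 24.3 kcal/mol.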